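Take the reaction `C[C:2]#[N+:6][O-:7].C/[N:3]=[CH:5]/CC(F)F>>C[C:2]1=[N:6][O:7][C@H:5](CC(F)F)[N:3]1C` and name what has to be made: the two new bonds are C2-N3 and O7-C5. As drawn, from left to right, this step is a 1,3-dipolar cycloaddition of a nitrile oxide to an imine. Which bonds have to give way? None breaks as drawn: C2-N6 goes from a triple bond to a double bond, and N3-C5 drops to a single bond.

What is the first molecule? `C[C:2]#[N+:6][O-:7]` is the nitrile oxide. Read it from the left: a methyl group on C2, C2 triply bonded to N6, and N6 joined by a single bond to O7. N6 carries the formal positive charge and O7 the formal negative charge. And the second molecule? `C/[N:3]=[CH:5]/CC(F)F` is the imine. N3 carries a methyl group and is doubly bonded to C5. C5 has one hydrogen and a chain: a methylene group that leads on to a carbon bearing two fluorines and one hydrogen.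

Which end meets which? C2 of the nitrile oxide takes N3 of the imine, and O7 takes C5. What is new in `C[C:2]1=[N:6][O:7][C@H:5](CC(F)F)[N:3]1C`? You now have a five-membered ring of C2, N6, O7, C5 and N3, and the formal charges are gone. C2 keeps its methyl group and now bears N3 as well. N3 has three single bonds, to its methyl group, C2 and C5. C5 is a stereocentre, drawn in one configuration, with its hydrogen, its chain, O7 and N3.

Geometries from B3LYP-D3(BJ)/def2-SVP; on them electronic energies in the gas phase, barriers from the separated molecules. At M06-2X/def2-TZVP this step's barrier is 12.1 kcal/mol, at ωB97M-V/def2-TZVP 9.7 kcal/mol: a move by -2.4 kcal/mol. Eight of ten of the 57 steps of its class computed alike show a move between -3.3 kcal/mol and -1.6 kcal/mol, with a median of -2.5 kcal/mol: this step lies inside that span. In eight of ten or more of these steps the class's median, added to the barrier at M06-2X/def2-TZVP, gave the barrier at ωB97M-V/def2-TZVP to within 0.9 kcal/mol: on a next step of the class computed alike allow for that much. This step's own sum, 9.6 kcal/mol, misses its barrier at ωB97M-V/def2-TZVP by 0.1 kcal/mol: within the allowance; taken as it is, the barrier at M06-2X/def2-TZVP misses that at ωB97M-V/def2-TZVP by 2.4 kcal/mol; this step is one of the 57 steps counted.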